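`O=[c:7]1[o:5][c:9](-c2ccc(-c3ccccn3)o2)[n:8][s:1]1`

What happens to this ring, and how high is the climb?

Good question, so start with what the drawing shows. C9 stands in a five-membered ring between O5 and N8, and it carries a furan ring that in turn carries a pyridine ring. C7 stands between O5 and S1 in the same ring, and it bears the carbonyl oxygen. N8 and S1 are bonded to each other. Here is the reaction as drawn: `O=[c:7]1[o:5][c:9](-c2ccc(-c3ccccn3)o2)[n:8][s:1]1>>O=[C:7]=[O:5].c1ccc(-c2ccc([C:9]#[N+:8][S-:1])o2)nc1`. As drawn, from left to right, this step is a loss of carbon dioxide from a 1,3,4-oxathiazol-2-one to a nitrile sulfide. Two bonds break, C9-O5 and S1-C7. On the right, C9 and N8 are joined by a triple bond and S1 is the terminal atom, while C7 and O5 belong to carbon dioxide.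

Here is what the forecaster reasoned from the structures alone. The forecaster reasoned that S1-C7 would be the weaker of the two bonds and would stretch first. Stretching it should let C7 begin to relax toward the linear shape of carbon dioxide. The forecaster argued that C9-O5 should resist stretching until C9-N8 had started to take on triple-bond character. The forecaster expected S1-C7 to lead and C9-O5 to follow in a single stage through one transition state. The forecaster reasoned that the furyl-pyridyl substituent should lower the barrier through conjugation with the developing nitrile, and that breaking two ring bonds with little bond formation in return should raise it. The forecaster reasoned that a high-energy nitrile sulfide would leave the step close to thermoneutral, and that this should place the transition state centrally.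

Turn now to the calculation. What follows is electronic energy at B3LYP-D3(BJ)/def2-SVP in the gas phase wherever nothing else is named, with each barrier counted from the minimum at the reactant end of the path. The bond orders are of Wiberg's kind, in the IAO basis.

Where does the transition state lie? The transition state comes at 50% of the stretch of the path in which the bonds change. The blind forecast that the transition state would be central does not hold: judged by how far the bond changes have come at the transition state, 62% on average (under 40% early, over 60% late), the transition state is late; the per cent of the stretch says where it lies on the way, which is another measure.

Look now at C9-O5 and S1-C7. At 50% of the stretch of the path in which the bonds change the electronic energy at B3LYP-D3(BJ)/def2-SVP in the gas phase is 35.1 kcal/mol above the minimum at the reactant end of the path, with C9-O5 at 2.03 Å (bond order 0.28), S1-C7 at 2.22 Å (0.51). At the transition state, C9-O5 is further along than S1-C7.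

Do these two bonds change together or one after the other? C9-O5 reaches half of its change at 34% of the stretch of the path in which the bonds change, and S1-C7 reaches half of its change at 49% of that stretch. On the sequence of the two bonds, the blind forecast that S1-C7 would change before C9-O5 along the path has the numbers leaning against it: they put C9-O5 ahead, though not by enough on every measure for a firm call.

How high is the climb? The calculation gives a barrier of 43.5 kcal/mol in electronic energy above the minimum at the reactant end of the path at ωB97M-V/def2-TZVP//B3LYP-D3(BJ)/def2-SVP in the gas phase. Beside it stands a barrier of 35.1 kcal/mol in electronic energy above the minimum at the reactant end of the path at B3LYP-D3(BJ)/def2-SVP in the gas phase. The blind forecast of 31.0 kcal/mol for the barrier in electronic energy above the minimum at the reactant end of the path at B3LYP-D3(BJ)/def2-SVP in the gas phase came out 4.1 kcal/mol too low.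

As for the shape of the path, the blind forecast that the path would run in one stage holds: the path has a single stage.

Turn then to C9-O5 and S1-C7 once more. At 99% of the stretch of the path in which the bonds change the electronic energy at B3LYP-D3(BJ)/def2-SVP in the gas phase is 19.8 kcal/mol above the minimum at the reactant end of the path, with C9-O5 at 2.46 Å (bond order 0.02), S1-C7 at 2.70 Å (0.10). At 99% of that stretch the path is not yet at its end: the energy there lies 12.2 kcal/mol above the minimum at the product end of the path. The calculation finds a reaction energy in electronic energy between the minima at the two ends of the path at B3LYP-D3(BJ)/def2-SVP in the gas phase that comes to 7.6 kcal/mol. At this level, and between these minima, the step is more uphill than the forecaster's guess of close to thermoneutral. B3LYP-D3(BJ)/def2-SVP puts this step's reaction energy too low: on the same geometries ωB97M-V/def2-TZVP gives +17.8 kcal/mol.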